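`Cl[C:9]#[N+:8][O-:2].O=C(c1ccco1)[CH:1]=[CH2:4]`

Chlorine sits on C9, the nitrile carbon of the one molecule, and a carbonyl group, itself joined to a furan ring, sits on C1 of the other: `Cl[C:9]#[N+:8][O-:2].O=C(c1ccco1)[CH:1]=[CH2:4]>>O=C(c1ccco1)[C@@H:1]1[O:2][N:8]=[C:9](Cl)[CH2:4]1`.

As drawn, from left to right, this step is a 1,3-dipolar cycloaddition of a nitrile oxide to an alkene.

What are the two molecules? `[O-:2][N+:8]#[C:9]Cl` is a chain of four atoms: chlorine, C9, N8 and O2. C9 bears the chlorine and is triply bonded to N8. N8 carries a formal positive charge, and O2, bonded to N8 alone, carries a formal negative charge.

The partner, `[CH2:4]=[CH:1]C(=O)c1ccco1`, is a ketone. Its carbonyl carbon is bonded on one side to C1 and on the other to a carbon of the furan ring, the ring carbon next to the furan oxygen. C1 is doubly bonded to C4 and bears one hydrogen. C4 is a methylene end with two hydrogens and no other group.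

Which bonds change? Two new bonds form. C9-C4 joins the nitrile carbon to the methylene end, and O2-C1 joins the oxygen to the carbon that bears the carbonyl group. C9-N8 drops to a double bond, and C4-C1 drops to a single bond. No bond of the furan ring or of the carbonyl group is among those that change.

What is new in the product? It holds a new ring of five atoms, closed by the two new bonds and free of formal charges. C9 keeps its chlorine in that ring, and C1, still bearing its hydrogen and the carbonyl group, is now a stereocentre.

Electronic energies in the gas phase, barriers from the complex of the two partners; both levels on geometries from B3LYP-D3(BJ)/def2-SVP. From the separated molecules this step's barrier at B3LYP-D3(BJ)/def2-SVP reads 0.6 kcal/mol; they first bind to a complex 6.6 kcal/mol below them, and from that complex the barriers here are counted. Keep basis-set superposition in mind: with a double-zeta basis, partners that sit close use each other's basis functions, so the complex and the saddle point both come out a few kcal/mol too low relative to the separated molecules. Between B3LYP-D3(BJ)/def2-SVP and B3LYP-D3(BJ)/def2-TZVP this step's barrier moves by +0.6 kcal/mol: from 7.2 kcal/mol to 7.8 kcal/mol. That move has a median of +0.7 kcal/mol in its class (1,474 steps computed alike) and runs from +0.1 kcal/mol to +1.2 kcal/mol in eight of ten: this step lies inside that span. The barrier at B3LYP-D3(BJ)/def2-SVP with the class's median added came within 0.6 kcal/mol of the barrier at B3LYP-D3(BJ)/def2-TZVP in eight of ten or more of these steps: allow for as much on a next step of the class. This step's own sum, 7.9 kcal/mol, misses its barrier at B3LYP-D3(BJ)/def2-TZVP by 0.1 kcal/mol: within the allowance; without the median added the miss is 0.6 kcal/mol; this step is itself among the 1,474 steps counted.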